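`C/[C:8](C1OCCO1)=[S+:3]\[O-:9].FC(F)(F)[C:1]#[CH:2]>>C[C@@:8]1(C2OCCO2)[S:3][O:9][CH:2]=[C:1]1C(F)(F)F`

`C/[C:8](c1ccccc1Cl)=[S+:3]\[O-:9].FC(F)(F)[C:1]#[CH:2]>>C[C@@:8]1(c2ccccc2Cl)[S:3][O:9][CH:2]=[C:1]1C(F)(F)F`

One class holds both reactions shown: taken from left to right as drawn, either one is a 1,3-dipolar cycloaddition of a sulfine (a thiocarbonyl oxide) to an alkyne.

The 1,3-dioxolan-2-yl member has a 1,3-dioxolan-2-yl group on C8 where the 2-chlorophenyl member has a 2-chlorophenyl group, and that is the one change between the two drawings. On the left-hand side of each reaction stand two separate molecules. One is the sulfine: C8 bears a methyl group and the varied group and is double-bonded to S3, which carries a positive charge and is bonded to O9, which carries a negative charge. The other is the alkyne, with a trifluoromethyl group on C1 and a hydrogen on C2, these two carbons being joined by a triple bond. On the right-hand side stands one neutral molecule with a ring of five atoms: C8, S3, O9, C2 and C1. In both reactions two bonds form, C8-C1 and O9-C2. C8-S3 drops to a single bond, and C1-C2 is drawn as a double bond on this side. No bonded pair of atoms is left unbonded, and the formal charges on S3 and O9 are gone. C8 has four different substituents on the right-hand side and is drawn as a stereocentre. The varied group is attached directly to C8 on both sides, which puts it on an atom whose bonds change: in the 1,3-dioxolan-2-yl member through the ring carbon between the two oxygens, in the 2-chlorophenyl member through a ring carbon whose neighbour bears the chlorine.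

A difference of 1.0 kcal/mol or less is too close to call; above that, the lower reaction energy is the more negative or less positive one; reactants and products keep their gas-phase structures, and the solvent model is applied to these in a single-point calculation; the level B3LYP-D3(BJ)/def2-SVP and electronic energy are common to the four reaction energies; both reaction energies are defined alike: the difference between the separate, relaxed molecules of the two sides, with the left-hand side subtracted.

For the reaction energy in the gas phase the calculation returns -73.1 kcal/mol for the 1,3-dioxolan-2-yl member and -67.1 kcal/mol for the 2-chlorophenyl member: a difference of 6.0 kcal/mol, and the 1,3-dioxolan-2-yl member lies lower.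

In a conductor-like polarizable continuum model of toluene the reaction energy of the 1,3-dioxolan-2-yl member is -70.6 kcal/mol and that of the 2-chlorophenyl member -64.7 kcal/mol; the difference comes to 5.9 kcal/mol, and the lower value belongs to the 1,3-dioxolan-2-yl member.

The difference, the 2-chlorophenyl member's reaction energy less the 1,3-dioxolan-2-yl member's, is what a formal exchange would cost or give: the 2-chlorophenyl member's reaction forwards together with the 1,3-dioxolan-2-yl member's backwards.

Between the gas phase and the conductor-like model of toluene the shifts in reaction energy are +2.5 kcal/mol for the 1,3-dioxolan-2-yl member, +2.4 kcal/mol for the 2-chlorophenyl member: the difference goes from +6.0 kcal/mol to +5.9 kcal/mol, a change of 0.1 kcal/mol.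

Within the class (566 counted pairs from 461 reactions), the median shift of a reaction energy is 2.5 kcal/mol in size, the median change of a difference 0.3 kcal/mol; eight in ten differences change by 0.5 kcal/mol or less; a lower member can be named in the gas phase in 435 pairs: in the conductor-like model of toluene the same member is lower in 422, the other in none, and the call is too close in 13; this pair is part of that count.

If the pair is a new one of this class, take the difference as it stands in the gas phase and use that value in the conductor-like model of toluene: eight pairs out of ten stay within 0.5 kcal/mol; the ranking is kept in 422 of 435 ranked pairs; one reaction energy alone shifts by 2.5 kcal/mol in the median, at least double the 0.3 kcal/mol of a difference; the counts compare one setting with the other and give no verdict on the continuum model.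

In this pair the difference changes by 0.1 kcal/mol, within the rule's 0.5 kcal/mol; the ranking is the same both times: the 1,3-dioxolan-2-yl member lies lower in the gas phase and in the conductor-like model of toluene.

How often such an estimate holds was counted on some computed cases of the class; for further cases it may hold less often.

A basis as small as def2-SVP describes oxidised sulfur poorly. With the geometries unchanged, a better level, ωB97M-V/def2-TZVP, gives gas-phase reaction energies of -60.2 kcal/mol for the 1,3-dioxolan-2-yl member and -56.1 kcal/mol for the 2-chlorophenyl member.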